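`C/[N:5]=[CH:7]\OC=O>>C[NH:5][C-:7]=[O+]C=O`

Of the hydrogen and the carbon that holds it in the imine group, whose charge changes most toward the negative side on the way to the transition state?

As drawn, the starting material is an N-methyl imine whose carbon bears one hydrogen and a formyloxy group. The product is drawn with that hydrogen on nitrogen, a formal negative charge on carbon and a formal positive charge on the neighbouring oxygen. The bond N5-H7 forms and the bond C7-H7 breaks, and the reacting atoms make a ring of three at the transition state.

In e, and in the order reactant end of the path, transition state, product end, the named atoms bear these IAO charges, at B3LYP-D3(BJ)/def2-SVP: C7 0.18, 0.01, -0.04; H7 0.16, 0.30, 0.28; N5 -0.26, -0.28, -0.22.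

C7 is the imine carbon, placed between the nitrogen and the oxygen of the formyloxy group, and on the way to the transition state C7 has become more negative by 0.17 e: the largest such shift among the named atoms. H7 is the hydrogen that starts on this carbon and is drawn on nitrogen in the product, and the largest shift toward positive charge among the named atoms on the way to the transition state is H7's: 0.14 e. Of the whole shift in charge on the named atoms the larger part lies before the transition state.

Once more in the order reactant end of the path, transition state, product end, the bonds that change among the named atoms have these Wiberg orders (IAO basis, at B3LYP-D3(BJ)/def2-SVP): N5-H7 0.02, 0.39, 0.89; C7-H7 0.91, 0.48, 0.00; N5-C7 1.94, 1.74, 1.58. As drawn, the bond from C7 to the neighbouring oxygen also changes, from single to double.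

The synchronicity at the transition state is 0.95: it is counted only over the bonds that form or break (N5-H7 and C7-H7), not over those that only change their order, and 1 would mean that all of them have gone through the same share of their change in bond order. Reactant end of the path, transition state, product end: in that order, the sum of the Wiberg orders of the changing bonds that end at one atom: C7 (C7-H7 and N5-C7): 2.85, 2.22, 1.58, the transition state's neither the lowest nor the highest of the three by as much as 0.10; H7 (N5-H7 and C7-H7): 0.93, 0.87, 0.89, all three within 0.10 of each other.

For the passage of H7 from carbon to the methyl-bearing nitrogen, the calculation gives a barrier of 73.9 kcal/mol in electronic energy above the minimum at the reactant end of the path at ωB97M-V/def2-TZVP//B3LYP-D3(BJ)/def2-SVP in the gas phase.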